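I have this reaction, `C[C:10](=[O:3])[C:1](c1cccnc1)=[C:8]=[O:9].C[C:2]#[CH:5]>>C[c:10]1[o:3][c:2](C)[cH:5][c:8](=[O:9])[c:1]1-c1cccnc1`: which bonds change, and how high is the barrier?

Two bonds have to be made, O3-C2 and C8-C5, and no bond breaks outright as drawn. Four others change their order instead: O3-C10 drops to a single bond, C1-C8 drops to a single bond, C2-C5 drops to a double bond, and C10-C1 rises to a double bond.

Now look at where those atoms sit. In `C[C:10](=[O:3])[C:1](=[C:8]=[O:9])c1cccnc1`, C1 carries the pyridine ring and stands between two carbons: the acetyl carbon C10, which holds O3 and a methyl group, and the ketene carbon C8, which holds O9. In `[CH:5]#[C:2]C`, C2 carries the methyl group and C5 is the terminal alkyne carbon with its hydrogen.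

So the oxygen O3 bonds to the methyl-bearing alkyne carbon, and the ketene carbon bonds to the terminal one. Walk round from O3 through C2, C5, C8, C1 and C10 and you arrive back at O3. That is the six-membered ring of the pyranone `C[c:2]1[cH:5][c:8](=[O:9])[c:1](-c2cccnc2)[c:10](C)[o:3]1`, in which methyl groups on C2 and C10 flank O3, and O9 remains on C8 as the ring carbonyl.

You can check the bookkeeping atom by atom. O3 trades its second bond to C10 for the new bond to C2. C10 then uses that valence in its double bond to C1. C1 keeps its count of bonds, with the double bond now on the C10 side. C8 swaps its second bond to C1 for the new bond to C5. C2 and C5 each give one bond of the triple bond to a new partner. Every atom ends with the valence it began with, the hydrogen on C5 stays in place, and the pyridine ring is untouched. All of this belongs to one step, with one saddle point on the way to the ring.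

How high is that saddle point?

Energies are electronic, at B3LYP-D3(BJ)/def2-SVP; the barrier is counted from the complex of the two partners; each number in a solvent rests on single points at the gas-phase geometries and is set against the gas phase; 0.5 kcal/mol or less counts as about the same. The calculation finds for this step a barrier of 19.7 kcal/mol in the gas phase. The conductor-like model leaves the barrier unchanged to the tenth of a kcal/mol in acetonitrile and leaves it unchanged to the tenth of a kcal/mol in toluene: both count as about the same as in the gas phase. SMD lowers the barrier by 0.5 kcal/mol in acetonitrile and lowers it by 0.7 kcal/mol in toluene: the first counts as about the same as in the gas phase. Between the conductor-like model and SMD the barrier differs most for toluene: by 0.7 kcal/mol, SMD's being the lower. By charge is meant the IAO charge. The labelled atoms are the acetyl carbon C10 with its O3, the ketene carbons C1 and C8 with O9, and the alkyne carbons C2 and C5: O3-C2 and C8-C5 form at them, and O3-C10, C10-C1, C1-C8 and C2-C5 change bond order. The labelled atoms bear about as much charge, whatever its sign, at the transition state as at the reactant end of the path. In every 100 steps computed alike whose labelled atoms bear about as much charge, signs aside, at the transition state, acetonitrile in the conductor-like model lowers the barrier in 46, raises it in 18 and leaves it about the same in 36: this step belongs to the 36 with about the same barrier; in SMD acetonitrile leaves this step's barrier about the same.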